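Which groups sit at the reacting atoms of `Fc1cc(F)cc([C@@H:6]([CH:3]=[CH2:1])[O:4][C:8]#[N:7])c1>>Fc1cc(F)cc(/[CH:6]=[CH:3]/[CH2:1][N:7]=[C:8]=[O:4])c1`? C6 carries four different groups: a hydrogen, O4, the vinyl carbon C3 and a phenyl ring with fluorine in both meta positions. As drawn, C6 is a stereocentre. O4 joins C6 to C8, and C8 is triple-bonded to N7, so the oxygen bears a cyano group. C3 carries one hydrogen and is double-bonded to C1, a methylene end with two hydrogens.

What links the two ends of this molecule? Walking from the nitrogen gives the chain N7, C8, O4, C6, C3, C1, six atoms in a row. The fluorinated ring is a branch on C6. In the reactant, nothing joins N7 to C1.

Which bonds change on the way to the product? One bond forms and one breaks: N7-C1 forms and O4-C6 breaks. Four others change order as drawn: C8-O4 rises to a double bond, C6-C3 rises to a double bond, N7-C8 drops to a double bond and C3-C1 drops to a single bond.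

What does the product look like? The nitrogen now stands on C1, which is a methylene carbon between N7 and C3. N7, C8 and O4 make up an isocyanate group, with C8 double-bonded to both neighbours. C6 keeps its hydrogen and its ring, and it is double-bonded to C3, with a trans arrangement as drawn. The stereocentre at C6 is gone. The ring and its two fluorines are drawn alike on both sides.

What shape do the reacting atoms take at the saddle point? They form a ring of six atoms: N7, C8, O4, C6, C3 and C1.

How high is the barrier of this step?

Each number in a solvent rests on single points at the gas-phase geometries, in electronic energy at B3LYP-D3(BJ)/def2-SVP, and is set against the gas phase; the barrier is counted from the minimum at the reactant end of the path; up to 0.5 kcal/mol counts as about the same. In the calculation the step has a barrier of 10.1 kcal/mol in the gas phase. In acetonitrile the conductor-like model lowers the barrier by 3.3 kcal/mol and SMD lowers it by 4.0 kcal/mol. In toluene the conductor-like model lowers the barrier by 1.7 kcal/mol and SMD lowers it by 2.2 kcal/mol. Acetonitrile leaves the barrier 1.6 kcal/mol below where toluene leaves it, both in the conductor-like model.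

Which atoms are the labelled ones in this step?

The charges are IAO charges. The labelled atoms are the oxygen O4, the cyano atoms C8 and N7, the ring-bearing carbon C6 and the vinyl carbons C3 and C1, and at them N7-C1 forms, O4-C6 breaks, C8-O4 and C6-C3 rise to double bonds, N7-C8 drops to a double bond and C3-C1 drops to a single bond. The labelled atoms bear about as much charge, whatever its sign, at the transition state as at the reactant end of the path. Take 100 steps computed alike whose labelled atoms bear about as much charge, signs aside, at the transition state: acetonitrile in the conductor-like model lowers the barrier in 51 of them, leaves it about the same in 33 and raises it in 16; this step is among the 51 with the lower barrier; in SMD acetonitrile lowers this step's barrier.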